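Exam question: follow the reaction `CC(C)(C)[N+:2](=[CH2:4])[O-:7].FC[C:3]#[CH:8]>>CC(C)(C)[N:2]1[CH2:4][C:3](CF)=[CH:8][O:7]1` along its path, from the reactant end to the product end, and state where its transition state lies and how high its barrier is.

In the nitrone `[CH2:4]=[N+:2]([O-:7])C(C)(C)C`, N2 carries a tert-butyl group and bears the formal positive charge. O7 is bonded to N2 and bears the formal negative charge. C4 is a methylene end, double-bonded to N2, with two hydrogens and no other group. In the alkyne `[CH:8]#[C:3]CF`, C3 and C8 are joined by the triple bond. C3 carries the fluoromethyl group, and C8 carries one hydrogen.

As drawn, from left to right, this step is a 1,3-dipolar cycloaddition of a nitrone to an alkyne.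

The drawing calls for two new bonds. C4-C3 forms, and O7-C8 forms. C4-N2 drops to a single bond. C3-C8 is drawn triple on the left and double on the right. The two formal charges on N2 and O7 are gone on the right. The product, `CC(C)(C)[N:2]1[CH2:4][C:3](CF)=[CH:8][O:7]1`, holds a ring of five atoms, running N2, C4, C3, C8, O7 and back to N2. In that ring the tert-butyl group stays on N2, the fluoromethyl group stays on C3, and C8 keeps its hydrogen. C3, with its fluoromethyl group, is bonded to C4, and C8 is bonded to O7.

The energies along the way stay open in the drawing, and the calculation supplies them. Energies are given in electronic energy at B3LYP-D3(BJ)/def2-SVP in the gas phase and a barrier is counted from the complex of the two partners, unless something else is named. Bond orders are Wiberg bond orders in the IAO basis and charges are IAO charges. The path runs in one stage.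

Take the atoms C4 and C3, and the atoms O7 and C8, which carry the new bonds: at 24% of the stretch of the path in which the bonds change, the electronic energy at B3LYP-D3(BJ)/def2-SVP in the gas phase is 10.9 kcal/mol above the complex of the two partners, with C4-C3 at 2.42 Å (bond order 0.15), O7-C8 at 2.23 Å (0.18).

Where does the transition state lie? 42% of the stretch of the path in which the bonds change lies before the transition state. How far have the bond changes come there? Judged by how far the bond changes have come at the transition state, 32% on average (under 40% early, over 60% late), the transition state is early; the per cent of the stretch says where it lies on the way, which is another measure. How high is the barrier at that saddle point? The calculation finds a barrier that comes to 14.0 kcal/mol above the complex of the two partners, in electronic energy at B3LYP-D3(BJ)/def2-SVP in the gas phase. Beside it stands a barrier that comes to 16.6 kcal/mol above the complex of the two partners, in electronic energy at ωB97M-V/def2-TZVP//B3LYP-D3(BJ)/def2-SVP in the gas phase.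

What lengths and bond orders do C4-C3 and O7-C8 reach? At 100% of the stretch of the path in which the bonds change, the electronic energy at B3LYP-D3(BJ)/def2-SVP in the gas phase is 33.8 kcal/mol below the complex of the two partners, with C4-C3 at 1.54 Å (bond order 0.96), O7-C8 at 1.42 Å (1.02).

At 100% of that stretch the path is not yet at its end: the energy there lies 9.4 kcal/mol above the minimum at the product end of the path. The step has a reaction energy of -43.2 kcal/mol between the minima at the two ends of the path, in electronic energy at B3LYP-D3(BJ)/def2-SVP in the gas phase.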